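Bonds to account for in `Brc1ccc(C[C:6]#[CH:8])cc1.Cl[B:2](Cl)[Cl:4]>>Cl[B:2](Cl)/[CH:8]=[C:6](/Cc1ccc(Br)cc1)[Cl:4]`: C8-B2 and C6-Cl4 form, B2-Cl4 breaks. C8 is the terminal alkyne carbon, the one bearing hydrogen, and C6 is the internal one, bonded to the methylene group on the bromophenyl ring. B2 starts with three chlorines and ends with two, with Cl4 handed over to C6. As drawn, from left to right, this step is a haloboration of an alkyne, boron and the halogen adding to one side over four centres.

What I want pinned down for later: how high is the saddle point between these two ends? And what does "the barrier" mean once it can be quoted in several kinds of energy and from two starting points?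

Baseline first. Unless something else is named, an energy here is an electronic energy at ωB97M-V/def2-TZVP on geometries from B3LYP-D3(BJ)/def2-SVP in the gas phase and a barrier is counted from the separated molecules. On that convention the saddle point comes out with a 12.2 kcal/mol barrier in electronic energy above the separated molecules at ωB97M-V/def2-TZVP//B3LYP-D3(BJ)/def2-SVP in the gas phase.

Now through the kinds of energy, one at a time, for this same saddle point. With zero-point energy included, the step has a 12.5 kcal/mol barrier in electronic energy with zero-point energy above the separated molecules at ωB97M-V/def2-TZVP//B3LYP-D3(BJ)/def2-SVP in the gas phase. For enthalpy I note a 12.2 kcal/mol barrier in enthalpy above the separated molecules at ωB97M-V/def2-TZVP//B3LYP-D3(BJ)/def2-SVP in the gas phase. Harmonic free energy brings a 24.8 kcal/mol barrier in free energy (harmonic, 1 atm) above the separated molecules at ωB97M-V/def2-TZVP//B3LYP-D3(BJ)/def2-SVP in the gas phase.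

The treatment after Grimme gives each vibration an entropy between that of a harmonic oscillator and that of a free rotor, closer to the rotor the softer the vibration, while zero-point energy and enthalpy stay harmonic. That treatment leaves me with a 25.8 kcal/mol barrier in free energy (low modes after Grimme, 1 atm) above the separated molecules at ωB97M-V/def2-TZVP//B3LYP-D3(BJ)/def2-SVP in the gas phase. Then the standard state. On the other standard state, the harmonic treatment carries a 22.9 kcal/mol barrier in free energy (harmonic, 1 M) above the separated molecules at ωB97M-V/def2-TZVP//B3LYP-D3(BJ)/def2-SVP in the gas phase. The Grimme treatment there carries a 23.9 kcal/mol barrier in free energy (low modes after Grimme, 1 M) above the separated molecules at ωB97M-V/def2-TZVP//B3LYP-D3(BJ)/def2-SVP in the gas phase.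

Now the other question: where does the count begin? The minimum at the reactant end of the path is the complex that the alkyne and the boron compound form, a starting point of its own. Measured from that complex, the step has a 17.1 kcal/mol barrier in electronic energy above the complex of the two partners at ωB97M-V/def2-TZVP//B3LYP-D3(BJ)/def2-SVP in the gas phase. The free-energy counterpart is a 19.9 kcal/mol barrier in free energy (harmonic, 1 atm) above the complex of the two partners at ωB97M-V/def2-TZVP//B3LYP-D3(BJ)/def2-SVP in the gas phase.

How far apart do the two zeros lie? Counted from the complex of the two partners the barrier in electronic energy at B3LYP-D3(BJ)/def2-SVP in the gas phase is 7.4 kcal/mol higher than counted from the separated molecules. Keep basis-set superposition in mind: with a double-zeta basis, partners that sit close use each other's basis functions, so the complex and the saddle point both come out a few kcal/mol too low relative to the separated molecules.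

Where does the step lead? The step has a reaction energy that comes to -15.2 kcal/mol in electronic energy between the minima at the two ends of the path at ωB97M-V/def2-TZVP//B3LYP-D3(BJ)/def2-SVP in the gas phase. The geometry method has a reaction energy that comes to -16.8 kcal/mol in electronic energy between the minima at the two ends of the path at B3LYP-D3(BJ)/def2-SVP in the gas phase.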